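`CO[C@@H:6]1[C:7](=O)[CH:5]=[C:2]1c1ccccc1F`

One bond has to break in this reaction, C7-C6, the ring bond between the carbonyl carbon and the saturated carbon beside it, and no new connection between atoms forms. Three other bonds change their order in the same step: C7-C5 rises to a double bond, C2-C6 rises to a double bond, and C5-C2 drops to a single bond.

The reactant is `CO[C@@H]1C(=O)C=C1c1ccccc1F`, labelled `CO[C@@H:6]1[C:7](=O)[CH:5]=[C:2]1c1ccccc1F`. Its central skeleton is a four-membered ring made of carbon atoms alone, and this ring holds a ketone group and one carbon-carbon double bond. Going round the ring, C7 carries the carbonyl oxygen and is bonded to C6 and C5. C5 carries one hydrogen and is double-bonded to C2. C2 carries the ortho-fluorophenyl group and is bonded to C6. C6 is the one saturated ring carbon; it carries a hydrogen and the methoxy group and is a stereocentre as drawn. The methoxy group therefore stands directly on one end of the breaking bond, and the carbonyl oxygen stands on the other end. The aryl group stands on C2, a ring neighbour of C6 that lies outside the breaking bond.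

The product is `CO/C=C(/C=C=O)c1ccccc1F`, labelled `CO/[CH:6]=[C:2](\c1ccccc1F)[CH:5]=[C:7]=O`. It is an isomer of the reactant, and its four former ring carbons now form an open chain in the sequence C6, C2, C5, C7. The methoxy group stays on C6, which keeps its hydrogen and is now an alkene carbon at one end of the chain. The ortho-fluorophenyl group stays on C2, with its fluorine in place on the aryl ring. C5 keeps its hydrogen and links C2 to C7. At the other end of the chain, C7 keeps its oxygen and forms a cumulated unit with C5 and that oxygen, with a double bond on each side of C7. The only ring left in the product is the aryl ring.

45 reactions that we have computed ourselves make up a card of this reaction's class: each, as drawn, an electrocyclic ring opening of a cyclobutenone to a vinylketene, each with a path that joins its two ends; all of them lie outside the larger kinds of reactant in this class, and have an aryl or hetaryl group as their varied group. A barrier counts from the minimum at the reactant end of the path; all energies are electronic, at ωB97M-V/def2-TZVP//B3LYP-D3(BJ)/def2-SVP in the gas phase. The card's median barrier is 26.0 kcal/mol, and eight of ten of its barriers lie between 21.7 kcal/mol and 32.7 kcal/mol. Tried on its own members, each left out in turn, the median of the others misses the calculated barrier by 3.2 kcal/mol on the mean; 42% of these estimates lie within two kcal/mol. This reaction's own estimate, made without it, is 25.9 kcal/mol. Calculated, the barrier is 27.4 kcal/mol. That lies inside the span of the card's middle eight tenths. The estimate is 1.5 kcal/mol too low; this miss is smaller than the card's mean error, 3.2 kcal/mol. At the saddle point, C7-C6: between 2.09 Å and 2.17 Å in eight of ten of the card's reactions, 2.13 Å by the card's estimate, 2.10 Å in the calculation. By how far its bonds have changed, this is a central transition state.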